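`O=[C:10]1[C@@H:3]2[CH:6]=[C:5](C(F)(F)F)[C@H:9]([O:8]1)[C:1](Br)=[CH:7]2`

Bromine sits on C1 and the trifluoromethyl group on C5, and both of these carbons are bonded to C9. C9 also carries O8, the ring oxygen of the bridge, while C3 carries the carbonyl carbon C10, and C10 closes the bridge by its bond to O8. The step as drawn is `O=[C:10]1[C@@H:3]2[CH:6]=[C:5](C(F)(F)F)[C@H:9]([O:8]1)[C:1](Br)=[CH:7]2>>O=[C:10]=[O:8].FC(F)(F)[c:5]1[cH:6][cH:3][cH:7][c:1](Br)[cH:9]1`. The step drawn here, read from left to right, is a retro-Diels-Alder loss of carbon dioxide from the bicyclic adduct of a 2-pyrone and an alkyne. Two bonds break, C3-C10 and C9-O8. The bridge leaves as `O=C=O`. The six-membered carbocycle holds two double bonds on the left of the arrow and appears as the benzene ring of `FC(F)(F)c1cccc(Br)c1` on the right.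

From these structures one would expect a strong pull from the new benzene ring and the stable carbon dioxide. The forecaster reasoned that expelling carbon dioxide from this bridge would be easy. It expected a barrier well below that of a comparable hydrocarbon case. The forecaster judged C9-O8 to be the weaker and more polar of the two bonds. Positive character developing at C9 should be relieved by the neighbouring alkene that bears bromine. The departing oxygen should be stabilized by conjugation with the carbonyl group. The forecaster expected the strong carbon-carbon bond C3-C10 to lag. It reasoned that the transition state would be central, with both bonds only moderately stretched. One saddle should connect the two ends in a single stage, with no intermediate.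

The path can now be followed from the reactant end. The level is B3LYP-D3(BJ)/def2-SVP in the gas phase and the energies are given in electronic energy, unless something else is named; a barrier is counted from the minimum at the reactant end of the path. Bond orders are Wiberg bond orders in the IAO basis and charges are IAO charges. The atoms to watch on the climb are C3, C10, C9 and O8. 24% into the stretch of the path in which the bonds change, the electronic energy at B3LYP-D3(BJ)/def2-SVP in the gas phase stands at 13.8 kcal/mol above the minimum at the reactant end of the path; C3-C10 is 1.70 Å long (bond order 0.74), C9-O8 is 1.78 Å long (0.64).

Where does the transition state lie? The transition state lies at 36% of the stretch of the path in which the bonds change. The blind forecast that the transition state would be central holds: the two breaking bonds have made 41% of their change in bond order at the transition state, on average: by that measure (under 40% early, over 60% late) it is central; where it lies on the way, in per cent of the stretch, is another measure.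

How high is the barrier? The calculation gives a barrier of 20.8 kcal/mol in electronic energy above the minimum at the reactant end of the path at ωB97M-V/def2-TZVP//B3LYP-D3(BJ)/def2-SVP in the gas phase. Beside it stands a barrier of 16.3 kcal/mol in electronic energy above the minimum at the reactant end of the path at B3LYP-D3(BJ)/def2-SVP in the gas phase. The blind forecast of 27.0 kcal/mol for the barrier in electronic energy above the minimum at the reactant end of the path at B3LYP-D3(BJ)/def2-SVP in the gas phase came out 10.7 kcal/mol too high.

Do the two breaking bonds change together or one after the other? C9-O8 reaches half of its change at 37% of the stretch of the path in which the bonds change, and C3-C10 reaches half of its change at 48% of that stretch. C9-O8 is further along than C3-C10 at the transition state. The blind forecast that C9-O8 would change before C3-C10 along the path has the numbers leaning in its favour: they put C9-O8 ahead, though not by enough on every measure for a firm call.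

Regarding the shape of the whole profile, the forecast that the path would run in one stage holds: the path runs in one stage.

Further on, the same four atoms C3, C10, C9 and O8 are the ones to read. 96% into the stretch of the path in which the bonds change, the electronic energy at B3LYP-D3(BJ)/def2-SVP in the gas phase stands at 22.4 kcal/mol below the minimum at the reactant end of the path; C3-C10 is 2.37 Å long (bond order 0.08), C9-O8 is 2.32 Å long (0.03). At 96% of that stretch the path is not yet at its end: the energy there lies 31.6 kcal/mol above the minimum at the product end of the path. The step has a reaction energy in electronic energy between the minima at the two ends of the path at B3LYP-D3(BJ)/def2-SVP in the gas phase that comes to -54.0 kcal/mol.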